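`CO[C@H:7]([CH:5]=[CH2:4])[O:6][C:3](N(C)C)=[CH2:8]`

Let us put the forecaster's first thought on the board. The forecaster thought that the six atoms C8, C3, O6, C7, C5 and C4 would shift their bonds in a single sigmatropic step. We draw the starting material, `CO[C@H:7]([CH:5]=[CH2:4])[O:6][C:3](N(C)C)=[CH2:8]`, and next to it the product, `CO/[CH:7]=[CH:5]\[CH2:4][CH2:8][C:3](N(C)C)=[O:6]`. From the drawings alone we read what has to happen. C8-C4 forms. O6-C7 breaks. C3-O6 rises to a double bond, and C7-C5 rises to a double bond. C8-C3 drops to a single bond, and C5-C4 drops to a single bond. C3 carries the dimethylamino group, and C7 carries the methoxy group.

How did the forecaster get from there to its guesses? The forecaster reasoned that the dimethylamino group would push electron density toward C8 and would steady the carbonyl group as it develops at C3. It reasoned that the methoxy group would steady positive character at C7 while O6-C7 stretches. The forecaster concluded that both effects should bring the barrier below that of a plain allyl vinyl ether. For the geometry, the forecaster pictured a somewhat dissociative saddle point, so that the breaking carbon-oxygen contact should be stretched beyond a normal single bond. The new carbon-carbon contact was expected to be still long. The forecaster argued that the product should be much the more stable side, since an amide is made, and that the saddle point should therefore come early.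

Now we turn to the calculation, geometry before energy. The reacting atoms form a ring of six atoms at the saddle point, in a chair. We look at the new carbon-carbon contact, and the optimised structure has C8-C4 at 2.53 Å at the transition state. On this distance, the forecast of 2.20 Å for C8-C4 came out 0.33 Å too short. For scale, the finished bond is C8-C4 at 1.55 Å at the product end of the path. The carbon-oxygen bond starts as O6-C7 at 1.42 Å at the reactant end of the path. In the saddle-point geometry we find O6-C7 at 1.96 Å at the transition state. The forecast of 1.90 Å for O6-C7 came out 0.06 Å too short, which counts as a hit.

Next we ask how high the saddle point lies. A word on conventions: energies are given in electronic energy at ωB97M-V/def2-TZVP//B3LYP-D3(BJ)/def2-SVP in the gas phase, unless something else is named, and a barrier is counted from the reactant at its lowest located minimum. The computed climb is a barrier in electronic energy above the reactant at its lowest located minimum at ωB97M-V/def2-TZVP//B3LYP-D3(BJ)/def2-SVP in the gas phase that comes to 25.5 kcal/mol. As for the height, the blind forecast of 22.0 kcal/mol for the barrier in electronic energy above the reactant at its lowest located minimum at ωB97M-V/def2-TZVP//B3LYP-D3(BJ)/def2-SVP in the gas phase came out 3.5 kcal/mol too low. The other side of the profile comes out as a -31.3 kcal/mol reaction energy in electronic energy between the separate, relaxed molecules of the two sides at ωB97M-V/def2-TZVP//B3LYP-D3(BJ)/def2-SVP in the gas phase.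

What remains is the question of where on the path the saddle point sits, and for that we need bond orders. To fix terms, charges are IAO charges and bond orders are Wiberg bond orders in the IAO basis, at B3LYP-D3(BJ)/def2-SVP. The two sigma bonds appear as C8-C4 with a bond order of 0.23 at the transition state and O6-C7 with a bond order of 0.38. Around the rest of the ring we have C3-O6 with a bond order of 1.29 and C7-C5 with a bond order of 1.25. The remaining two bonds of the ring are C8-C3 with a bond order of 1.48 and C5-C4 with a bond order of 1.64. Expressed as progress, C8-C4 stands at 24% of its change in bond order, and O6-C7 stands at 59% of its change in bond order. On average the two forming and breaking bonds stand at 41% of their change in bond order. That brings us to the position of the saddle point: the blind forecast that the transition state would be early does not hold: the saddle point is central.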